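At the reactant end of the path, before any bond has started to change, the molecule is `C[C:5]1=[CH:4][C@@H:9](c2ccncc2)[O:6]1`. What kind of structure is this? It is a four-membered ring of three carbons and one oxygen, with one carbon-carbon double bond inside the ring.

How are the ring atoms joined? O6 is bonded to C5 and to C9, C5 is double-bonded to C4, and C4 is single-bonded to C9. C9 is the one ring carbon that carries no double bond.

Where does the path end? The reaction as drawn is `C[C:5]1=[CH:4][C@@H:9](c2ccncc2)[O:6]1>>C[C:5](/[CH:4]=[CH:9]/c1ccncc1)=[O:6]`. The product, `C[C:5](=[O:6])/[CH:4]=[CH:9]/c1ccncc1`, is an open-chain enone: O6 is now a carbonyl oxygen on C5, and C4 and C9 are joined by a carbon-carbon double bond.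

The step drawn here, read from left to right, is a four-electron ring opening of a 2H-oxete.

Which bonds change on the way? O6-C9 breaks. O6-C5 rises to a double bond. C4-C9 rises to a double bond. C5-C4 drops to a single bond. The four atoms of the ring remain connected as an open chain, running from C9 through C4 and C5 to O6, and the two ends of that chain, C9 and O6, are no longer bonded to each other.

What do the reacting atoms carry? C5 bears a methyl group. C4 bears one hydrogen. C9 bears one hydrogen and a pyridine ring, attached through the ring carbon opposite the ring nitrogen, and in the reactant C9 is a stereocentre. O6 bears no substituent.

What becomes of these groups in the product? Each stays on its atom. The methyl group and O6 on C5 now make up an acetyl group attached to C4. C9 keeps its hydrogen and its pyridine ring, and it is a stereocentre no longer. The double bond between C4 and C9 is drawn trans, with the acetyl group and the pyridine ring on opposite sides of it. The bonds of the pyridine ring are the same on both sides of the reaction, and so is the bond from C5 to the methyl group.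

A bond's progress is the share made of its change in Wiberg bond order from end to end of the path; the energies, electronic, in the gas phase, at B3LYP-D3(BJ)/def2-SVP, count from the minimum at the reactant end of the path. 19.9 kcal/mol up to the saddle point, -30.8 kcal/mol from end to end of the path. The saddle point has O6-C9 at 1.97 Å (bond order 0.51).

The breaking bond has come 47% of its way at the saddle point; the 209 steps of its class computed alike show a median of 48%, eight of ten between 45% and 57%: this step lies inside that span. These steps split at their median reaction energy, -27.6 kcal/mol: the more downhill half has its saddle points at a median of 48%, the other half at 50%: 2 points apart, the more downhill half the less far along, but step by step the tie is weak (a correlation of +0.23 between reaction energy and progress; under +0.50): in this class the two halves do not part clearly; this step is of the more downhill half. Three classes computed alike, in the order of their median reaction energies, each with that median and with the median of how far the bonds have come at its saddle points: a 1,3-dipolar cycloaddition of an azomethine ylide to an alkyne, 123 steps: -67.2 kcal/mol, 21%; this step's class, 209 steps: -27.6 kcal/mol, 48%; a retro-hetero-Diels-Alder loss of carbon dioxide from a 3,6-dihydro-2-pyranone to a diene, 409 steps: -0.4 kcal/mol, 53%. A next step of this step's class has 9 points to allow for around the class's median: eight of ten or more of its steps keep within that.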